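How far does the barrier of `CCC[CH2:2][C:9]Cl>>CCC/[CH:2]=[CH:9]/Cl` differ between two kinds of calculation, and what do I allow for on a next step of this class?

The bond H2-C2 has to break, the bond H2-C9 has to form, and C2-C9 rises to a double bond. As drawn, from left to right, this step is a 1,2-shift of hydrogen in a singlet carbene.

Start with the reactant, butylchlorocarbene. Its carbene carbon is C9, and as drawn C9 carries just two bonds: one to chlorine and one to C2. C9 bears no hydrogen at all, and the drawing shows no formal charge on any atom. C2 is a methylene carbon of an unbranched chain: it carries four bonds, to C9, to H2, to a second, unnamed hydrogen and to the propyl chain. Of those two hydrogens, H2 names the one that changes partner, and the other stays on C2. C2 and C9 are directly bonded neighbours, so H2 crosses a single carbon-carbon link. The chlorine stays on C9 and the propyl chain stays on C2, and no bond to either of them stands among the changes. Reactant and product hold the same atoms: one molecule goes over into one molecule, with nothing lost and nothing taken up. New in the product are the C2-C9 double bond and the former H2 on C9: C9 now bears chlorine and the former H2, C2 bears its remaining hydrogen and the propyl chain, and the drawing places the propyl chain and the chlorine trans across the double bond.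

Gas phase, electronic energies, barriers from the reactant at its lowest located minimum; the geometries come from B3LYP-D3(BJ)/def2-SVP. Between B3LYP-D3(BJ)/def2-SVP and ωB97M-V/def2-TZVP this step's barrier moves by -1.4 kcal/mol: from 9.8 kcal/mol to 8.4 kcal/mol. Among the 117 steps of its class computed alike the median move is +0.8 kcal/mol; between -0.7 kcal/mol and +2.2 kcal/mol lie eight of ten: this step lies under the lower end of that span. A next step of this class computed alike: its barrier at B3LYP-D3(BJ)/def2-SVP plus the class's median, give or take 1.5 kcal/mol, is what to expect at ωB97M-V/def2-TZVP: it held in eight of ten or more of these steps. For this step the sum did not come within the allowance: 10.6 kcal/mol, 2.2 kcal/mol from its barrier at ωB97M-V/def2-TZVP; with nothing added the two barriers lie 1.4 kcal/mol apart; this step is one of the 117 steps counted.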